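Bonds to make and break in `C[C:7](=O)[C@@:9]1(C)[CH:5]=[CH:4][C:6](c2ccccn2)=[CH:3]1>>C[C:7](=O)[C@H:3]1[C:9](C)=[CH:5][CH:4]=[C:6]1c1ccccn1`: C7-C3 forms and C7-C9 breaks. The step drawn here, read from left to right, is a [1,5]-sigmatropic shift of an acyl group around a cyclopentadiene ring.

Notes on the reactant, `C[C:7](=O)[C@@:9]1(C)[CH:5]=[CH:4][C:6](c2ccccn2)=[CH:3]1`: its five-membered carbon ring runs C9, C5, C4, C6, C3 and back to C9. C9 is the one saturated ring carbon. It carries no hydrogen and bears a methyl group and an acetyl group, whose carbonyl carbon is C7. With four different groups around it, C9 is a stereocentre. The drawn double bonds of the ring are C4-C5 and C3-C6. C3, C4 and C5 each bear one hydrogen. C6 bears no hydrogen; its substituent is a pyridine ring, attached through the carbon next to the pyridine nitrogen. So the acetyl group starts on a quaternary carbon, and C3, the ring neighbour of C9 that receives it, is an alkene carbon with one hydrogen, lying between C9 and C6.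

Four ring bonds change in the same step. C4-C5 drops to a single bond and C3-C6 drops to a single bond. C9-C5 rises to a double bond and C6-C4 rises to a double bond.

New in the product, `C[C:7](=O)[C@H:3]1[C:9](C)=[CH:5][CH:4]=[C:6]1c1ccccn1`: the five-membered carbon ring now has C3 as its saturated carbon, bearing the acetyl group and one hydrogen, and C3 is now the stereocentre. C9 keeps the methyl group and is now an alkene carbon. The pyridine ring stays on C6, and the carbonyl group stays as drawn on C7.

Both barriers are electronic energies in the gas phase, counted from the reactant at its lowest located minimum, on geometries from B3LYP-D3(BJ)/def2-SVP. At M06-2X/def2-TZVP this step's barrier is 19.1 kcal/mol, at ωB97M-V/def2-TZVP 20.9 kcal/mol: a move by +1.8 kcal/mol. The class's own record, 136 steps computed alike: a median move of +1.6 kcal/mol, eight of ten from +1.2 kcal/mol to +1.9 kcal/mol: this step lies inside that span. Add the class's median to a barrier at M06-2X/def2-TZVP: in eight of ten or more of these steps the sum lay within 0.4 kcal/mol of the barrier at ωB97M-V/def2-TZVP; on a next step of the class allow for as much. For this step the sum is 20.7 kcal/mol and the barrier at ωB97M-V/def2-TZVP 20.9 kcal/mol: 0.2 kcal/mol apart, within the allowance; with nothing added the two barriers lie 1.8 kcal/mol apart; this step is one of the 136 steps counted.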